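What does one new carbon-carbon bond cost in this step?

The reaction as drawn is `[CH2:4]=[CH:5]COc1c(O)cc2oc3c4oc5cc(c(O)cc5c4c(c(OC(C)=O)c3c2[c:1]1)OC(=O)C)O>>c1c(c(cc2c3c(oc21)c1c(c(OC(C)=O)c3OC(=O)C)c2c(cc(O)c3OC[CH:5][CH2:4][c:1]32)o1)O)O`.

The change drawn is an attack of an aryl radical on an allyl group that closes a six-membered ring.

Which bonds have to change? As drawn, C4-C1 forms and nothing breaks. C4-C5, the double bond of the allyl group, drops to a single bond. In the product C5 carries one hydrogen and the unpaired electron, and C4 is a methylene group between C1 and C5.

What stands around the reacting atoms? C1 carries no hydrogen and lies between a ring-fusion carbon and the ring carbon that bears the allyl oxygen. C4 is the terminal methylene of the allyl group, and C5 links it to the methylene next to that oxygen. A hydroxyl group stands on the neighbouring ring carbon beyond the oxygen, and the two acetoxy groups stand on a different ring from C1.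

How close are C4 and C1 at the saddle, and what has become of the double bond there? The saddle point shows C4-C1 measuring 2.29 Å at the saddle and a C4-C5 distance of 1.35 Å in the transition structure. The other two pictures of C4-C5 show C4-C5 measuring 1.32 Å at the reactant end and a C4-C5 distance of 1.48 Å at the product end of the path. The bond between C4 and C1 comes to a C4-C1 distance of 1.51 Å at the path's product end.

How high is the climb to that saddle point? For the energies, barriers count from the path's first minimum, as gas-phase electronic energy. The origin of the structures and energies is a neural network potential, OrbMol v2. The calculation gives a 6.6 kcal/mol barrier. One initial conformer underlies the barrier.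

And where does the step finish? The closure comes with a reaction energy that comes to -38.5 kcal/mol from the first minimum to the last. The potential imitates ωB97M-V/def2-TZVPD.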